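Begin at the reactant end of the path, with the open chain. The reaction as drawn is `C/[C:8](=[N:7]\C1CC1)[N-:6][N+:9]#[C:1]C1OCCO1>>C[c:8]1[n:7](C2CC2)[c:1](C2OCCO2)[n:9][n:6]1`. As drawn, from left to right, this step is a ring closure of an N-imidoyl nitrile imine to a 4H-1,2,4-triazole.

Read the chain along its atoms. C8 carries a methyl group, and it has a double bond to N7 and a single bond to N6. N7 carries the cyclopropyl group. N6 bears the formal negative charge and is joined to N9, which bears the formal positive charge. N9 has a triple bond to C1. The substituent on C1 is a saturated ring that holds two oxygen atoms. For the bonds along this chain, the bond orders are of Wiberg's kind, in the IAO basis and the charges are IAO charges.

The two free ends of the chain are N7 and C1, so C1-N7 closes a ring of these two atoms with C8, N6 and N9 between them. As drawn, one bond forms and no bond breaks. In the drawn product, N6-C8 rises to a double bond, C8-N7 drops to a single bond and C1-N9 drops to a double bond. That product has a five-membered ring of three nitrogen atoms and two carbon atoms. The cyclopropyl group and the oxygen-bearing ring stay on as substituents of this new ring.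

What stays open is how high the barrier is, where the transition state lies, and how far the new bond has come there. Numbers enter now, on one convention. Unless the sentence names something else, read every energy as electronic energy at B3LYP-D3(BJ)/def2-SVP in the gas phase and every barrier as measured from the minimum at the reactant end of the path.

How high is the barrier to this ring closure? The calculation finds a 6.8 kcal/mol barrier above the minimum at the reactant end of the path, in electronic energy at B3LYP-D3(BJ)/def2-SVP in the gas phase. Beside it stands a 5.8 kcal/mol barrier above the minimum at the reactant end of the path, in electronic energy at ωB97M-V/def2-TZVP//B3LYP-D3(BJ)/def2-SVP in the gas phase.

Where does the transition state lie? 18% of the stretch of the path in which the bonds change lies before the transition state. The path has a single stage.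

Is the transition state early or late? Early or late is judged here by the bond order: the forming bond has come 13% of its way at the transition state (early under 40%, late over 60%), which makes it early; the place on the way, in per cent of the stretch, is a second measure.

The atoms to look at along the path are C1 and N7. In the calculation, at 25% of the stretch of the path in which the bonds change, the electronic energy at B3LYP-D3(BJ)/def2-SVP in the gas phase is 6.7 kcal/mol above the minimum at the reactant end of the path, with C1-N7 at 2.37 Å (bond order 0.26).

Where in the stretch does C1-N7 reach the middle of its change? C1-N7 has made half of its change by 56% of the stretch of the path in which the bonds change.

Look once more at C1 and N7. On the computed path, at 98% of the stretch of the path in which the bonds change, the electronic energy at B3LYP-D3(BJ)/def2-SVP in the gas phase is 33.3 kcal/mol below the minimum at the reactant end of the path, with C1-N7 at 1.47 Å (bond order 1.12).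

The path goes on beyond the point at 98% of that stretch: the energy there is still 18.9 kcal/mol above the minimum at the product end of the path. For the whole step the calculation gives a reaction energy that comes to -52.2 kcal/mol between the minima at the two ends of the path, in electronic energy at B3LYP-D3(BJ)/def2-SVP in the gas phase. With the geometries unchanged, a better level, ωB97M-V/def2-TZVP, gives this step a reaction energy of -60.2 kcal/mol.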